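Accept nothing the drawing does not show. The step as drawn is `CN(C)C(=O)[C:8]1=[C:2](C)[C:4](=[O:6])[C:9](=[O:10])[O:7]1>>CN(C)C(=O)[C:8]([C:2](C)=[C:4]=[O:6])=[O:7].[C-:9]#[O+:10]`. The ring in the reactant has five members. Going round it one meets C8, C2, C4, C9 and O7. C8 carries the dimethylamide group and C2 carries the methyl group, and these two atoms share the ring double bond. C4 and C9 stand side by side, each with a carbonyl oxygen of its own, O6 on C4 and O10 on C9. O7 links C9 back to C8.

The step drawn here, read from left to right, is a loss of carbon monoxide from a furan-2,3-dione to an alpha-oxoketene.

Two bonds break, O7-C9 and C9-C4, and both belong to C9, which leaves with O10 as `[C-]#[O+]`. The open chain left over is `C[C:2](=[C:4]=[O:6])[C:8](=[O:7])C(=O)N(C)C`, where C4-C2 rises to a double bond, O7-C8 rises to a double bond and C2-C8 drops to a single bond.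

What would one predict from this alone? The forecaster reasoned that C9-C4 between its two carbonyl carbons would be weak. It expected O7 to stay bound to C9 until the carbonyl developing at C8 could accept it. The forecaster concluded that C9-C4 would lengthen first and that O7-C9 would give way second. The forecaster pictured a stretched region around the single transition state, and it thought that this would make the path run in two stages. The forecaster judged that a strong triple bond forming would roughly balance two bonds breaking, and that the transition state would therefore sit at the centre. The forecaster guessed a value for the barrier as well.

Now the terms of the count: unless something else is named, barriers are counted from the minimum at the reactant end of the path and given in electronic energy, in the gas phase, at B3LYP-D3(BJ)/def2-SVP. The bond orders are of Wiberg's kind, in the IAO basis and the charges are IAO charges.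

Check O7-C9 and C9-C4 themselves: what are their lengths and orders? Once 24% of the stretch of the path in which the bonds change lies behind, the electronic energy at B3LYP-D3(BJ)/def2-SVP in the gas phase has come to 22.1 kcal/mol above the minimum at the reactant end of the path; O7-C9 measures 1.81 Å (bond order 0.51), C9-C4 measures 1.76 Å (0.71).

Which of the two bonds at C9 goes first, then? The blind forecast that C9-C4 would change before O7-C9 along the path does not hold: along the path O7-C9 changes before C9-C4. O7-C9 is half changed at 25% of the stretch of the path in which the bonds change, and C9-C4 is half changed at 43% of that stretch.

And the shape of the path? The blind forecast that the path would run in two stages does not hold: the path runs in one stage.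

Where does the saddle point lie? The transition state lies at 49% of the stretch of the path in which the bonds change.

How far have the two breaking bonds travelled by then? The blind forecast that the transition state would be central does not hold: the two breaking bonds have made 68% of their change in bond order at the transition state, on average: by that measure (under 40% early, over 60% late) it is late; where it lies on the way, in per cent of the stretch, is another measure. At the transition state, O7-C9 is further along than C9-C4.

How high is that saddle point? The calculation gives a 29.4 kcal/mol barrier at ωB97M-V/def2-TZVP//B3LYP-D3(BJ)/def2-SVP in the gas phase, in electronic energy, above the minimum at the reactant end of the path. Beside it stands a 29.9 kcal/mol barrier at B3LYP-D3(BJ)/def2-SVP in the gas phase, in electronic energy, above the minimum at the reactant end of the path. The blind forecast of 31.0 kcal/mol for the barrier in electronic energy above the minimum at the reactant end of the path at B3LYP-D3(BJ)/def2-SVP in the gas phase proved 1.1 kcal/mol too high, which counts as a hit.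

And further on, what do O7-C9 and C9-C4 show? Once 74% of the stretch of the path in which the bonds change lies behind, the electronic energy at B3LYP-D3(BJ)/def2-SVP in the gas phase has come to 27.7 kcal/mol above the minimum at the reactant end of the path; O7-C9 measures 2.32 Å (bond order 0.12), C9-C4 measures 2.40 Å (0.13).

The path goes on beyond the point at 74% of that stretch: the energy there is still 8.2 kcal/mol above the minimum at the product end of the path. The step as a whole has a 19.5 kcal/mol reaction energy at B3LYP-D3(BJ)/def2-SVP in the gas phase, in electronic energy, between the minima at the two ends of the path.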